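Take only what the drawings can vouch for. The bromo member is `Br[C:7]#[N+:5][O-:6].CCS(=O)(=O)[C:1]#[N:4]>>CCS(=O)(=O)[c:1]1[o:6][n:5][c:7](Br)[n:4]1`; the hydrogen member is `[CH:7]#[N+:5][O-:6].CCS(=O)(=O)[C:1]#[N:4]>>CCS(=O)(=O)[c:1]1[o:6][n:5][cH:7][n:4]1`. The partner `CCS(=O)(=O)[C:1]#[N:4]` is the same in both, with its sulfonyl group on C1. The one difference lies in the other molecule: `Br[C:7]#[N+:5][O-:6]` carries bromine on C7, and `[CH:7]#[N+:5][O-:6]` carries hydrogen there. Two bonds form, C7-N4 and O6-C1, and the product ring holds five atoms: C1, O6, N5, C7 and N4. C7 gains a bond, and the varied group stands directly on that reacting atom. O6, the other atom of that molecule to gain a bond, lies two bonds from C7.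

None of this tells what has to be known. What does the change on C7 do to the barrier? Does it reach C7-N4 alone, or O6-C1 as well? How evenly do the bonds change in each member, and where does each step end?

Energies need a convention before they mean anything: barriers are counted from the separated molecules; unless something else is named they are given in electronic energy, in the gas phase, at ωB97M-V/def2-TZVP//B3LYP-D3(BJ)/def2-SVP. With that in hand, the two groups on C7 can be compared. The calculation finds that from the hydrogen member to the bromo member the barrier in electronic energy above the separated molecules at ωB97M-V/def2-TZVP//B3LYP-D3(BJ)/def2-SVP in the gas phase goes down by 3.3 kcal/mol, from 12.1 kcal/mol to 8.8 kcal/mol.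

A pair of barriers is still a pair of numbers, and a sceptic wants to see the transition states behind them. One definition is needed there: by bond order is meant the Wiberg bond order in the IAO basis, at B3LYP-D3(BJ)/def2-SVP. Where on the path does each transition state stand? In the calculation, the transition state is early in both members. The bond to ask about next is C7-N4, at the atom that was changed, and then O6-C1, at the far end of the same molecule. Has the bromine on C7 moved either of them, or the mean of the two? The two members are about the same in the mean share of their change in bond order that the two forming bonds have made, the share of its change in bond order that C7-N4 has made and the share of its change in bond order that O6-C1 has made, all at the transition state. The two new bonds of the bromo member can also be set against each other: at the transition state of the bromo member, C7-N4 and O6-C1 are about equally far along.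

Evenness is a separate question, and one number per member can carry it. How evenly do the bonds change at each saddle point? The synchronicity at the transition state of the hydrogen member, 0.82, is smaller than that at the transition state of the bromo member, 0.90.

Then the end of the step. Both products are rings as drawn, one with bromine on C7 and one with hydrogen there. What energy separates each from its starting molecules? The reaction energy in electronic energy between the separate, relaxed molecules of the two sides at ωB97M-V/def2-TZVP//B3LYP-D3(BJ)/def2-SVP in the gas phase for the bromo member, -66.7 kcal/mol, is lower than that for the hydrogen member, -61.2 kcal/mol.

One check remains. Does the gap between the two barriers hang on the method behind the energies? The barrier in electronic energy above the separated molecules at B3LYP-D3(BJ)/def2-SVP in the gas phase for the hydrogen member, 7.5 kcal/mol, is higher than that for the bromo member, 4.2 kcal/mol.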